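Look at the starting molecule before anything else, `C[Si](C)(C)[C:3]([S:8][CH2:7][CH:9]=[CH2:2])=[CH2:4]`. You see a sulfur atom, S8, joined on one side to C3 and on the other to the methylene carbon C7. C3 carries a trimethylsilyl group and a double bond to the methylene end C4. C7 is the start of an allyl group: it is bonded to C9, and C9 has a double bond to the terminal carbon C2. What can these six atoms do? Count round: C4, C3, S8, C7, C9, C2. The two ends, C4 and C2, can meet. In the whole reaction, `C[Si](C)(C)[C:3]([S:8][CH2:7][CH:9]=[CH2:2])=[CH2:4]>>C[Si](C)(C)[C:3](=[S:8])[CH2:4][CH2:2][CH:9]=[CH2:7]`, C4-C2 forms and S8-C7 breaks. C3-S8 rises to a double bond and C7-C9 rises to a double bond. C4-C3 drops to a single bond and C9-C2 drops to a single bond. The silyl group stays on C3 throughout, and the product is `C=CCCC(=S)[Si](C)(C)C`.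

Where is the fork, then? The bonds are the same on both paths and the product is the same. At the transition state the reacting atoms form a ring of six atoms, and that ring can be a chair or a boat. These two names are the names of the two paths.

What would you say from the structures alone? The forecaster reasoned that a chair would keep the two three-atom parts staggered as the ends approach. It reasoned that a boat would bring C3 and C9 near each other and would force eclipsing along the forming and the breaking bond. The forecaster judged that the trimethylsilyl group on C3 would leave this ordering untouched. It thought that the long bonds to sulfur would make the ring flexible, and that this should shrink the gap between the two shapes without closing it. The forecaster expected that the chair path would have the lower barrier, by a moderate margin.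

One convention comes in here: energies are given in electronic energy at ωB97M-V/def2-TZVP//B3LYP-D3(BJ)/def2-SVP in the gas phase, unless something else is named, and a barrier is counted from the reactant at its lowest located minimum. On the ordering of the two shapes, the blind forecast that the chair path would have the lower barrier holds: the barrier in electronic energy above the reactant at its lowest located minimum at ωB97M-V/def2-TZVP//B3LYP-D3(BJ)/def2-SVP in the gas phase on the chair path, 26.1 kcal/mol, is lower than that on the boat path, 32.9 kcal/mol. As for the size of the difference, the blind forecast of 4.0 kcal/mol for the gap by which the chair path would lie below the other, both barriers taken in electronic energy above the reactant at its lowest located minimum at ωB97M-V/def2-TZVP//B3LYP-D3(BJ)/def2-SVP in the gas phase, came out 2.8 kcal/mol too small.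

Now follow each path to its saddle point, chair to begin with. The optimised structure has C4-C2 at 2.12 Å and S8-C7 at 2.36 Å at the chair transition state. To talk about how far a bond has come you need a measure: bond orders are Wiberg bond orders in the IAO basis, at B3LYP-D3(BJ)/def2-SVP. By that measure, C4-C2 stands at 44% of its change in bond order at the chair transition state, and S8-C7 stands at 53% of its change in bond order.

Turn to the boat. Its saddle point shows C4-C2 at 2.18 Å and S8-C7 at 2.46 Å at the boat transition state. In the calculation, C4-C2 stands at 41% of its change in bond order, and S8-C7 stands at 61% of its change in bond order. Which of the two bonds has changed further there? The bond orders say that at the boat transition state, S8-C7 is further along than C4-C2.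

How do the barriers stand side by side? In the computed energies, the barrier in electronic energy above the reactant at its lowest located minimum at ωB97M-V/def2-TZVP//B3LYP-D3(BJ)/def2-SVP in the gas phase of the chair path lies 6.8 kcal/mol below that of the boat path. On these numbers, the chair path is favoured over the boat path, of the paths computed. Do the two product sides differ in energy? You find that the reaction energy in electronic energy between the separate, relaxed molecules of the two sides at ωB97M-V/def2-TZVP//B3LYP-D3(BJ)/def2-SVP in the gas phase on the boat path, -0.3 kcal/mol, and that on the chair path, -0.7 kcal/mol, are about the same.

What sets the two saddle points apart? Take the new carbon-carbon bond: C4-C2 at the chair transition state, 2.12 Å, is shorter than that bond at the boat transition state, 2.18 Å, while the share of its change in bond order that C4-C2 has made at the boat transition state, 41%, and that at the chair transition state, 44%, are about the same. Then take the bond to sulfur, where the share of its change in bond order that S8-C7 has made at the chair transition state, 53%, is smaller than that at the boat transition state, 61%. And the S8-C7 distance at the transition state?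

In this pair the lower barrier in electronic energy above the reactant at its lowest located minimum at ωB97M-V/def2-TZVP//B3LYP-D3(BJ)/def2-SVP in the gas phase goes with the shorter S8-C7 distance at the transition state.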